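A: The bonds at stake stand in `C[C:8](=[CH2:9])[CH2:7][B-:2](F)(F)[N+:4](C)=[CH2:5]>>C[C:8]([CH2:9][CH2:5][N:4](C)[B:2](F)F)=[CH2:7]`: C9-C5 forms and C7-B2 breaks.

B: And the double bonds of the drawing?

A: C8-C7 rises to a double bond. C9-C8 drops to a single bond, and N4-C5 drops to a single bond as well.

B: What is the step, then, as drawn?

A: The step drawn here, read from left to right, is a transfer of the allyl group from boron to the imine carbon within the adduct of an allylborane with an imine, over a ring of six, giving an aminoborane.

B: Where do the structures come from?

A: The saddle point and the minima on both sides were optimised at B3LYP-D3(BJ)/def2-SVP. At the saddle point the reacting atoms form a ring of six atoms, in a boat shape. Every other level here is a single-point energy on those structures.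

B: Then what is open? How high is the barrier at each level, what does each level give for the reaction energy, and how far does each stand from the geometry's own level?

A: The setting, unless another is named: electronic energy, B3LYP-D3(BJ)/def2-SVP, the gas phase, with a barrier measured from the reactant at its lowest located minimum.

B: Begin with the geometry's own level. What barrier does the step face?

A: The calculation arrives at a 12.4 kcal/mol barrier at B3LYP-D3(BJ)/def2-SVP in the gas phase, in electronic energy, above the reactant at its lowest located minimum.

B: Now the other basis sets.

A: One single point gives a 12.7 kcal/mol barrier at B3LYP-D3(BJ)/6-31G(d)//B3LYP-D3(BJ)/def2-SVP in the gas phase, in electronic energy, above the reactant at its lowest located minimum. A second brings a 13.5 kcal/mol barrier at B3LYP-D3(BJ)/def2-TZVP//B3LYP-D3(BJ)/def2-SVP in the gas phase, in electronic energy, above the reactant at its lowest located minimum.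

B: And the remaining two levels?

A: The step faces a 15.0 kcal/mol barrier at M06-2X/def2-TZVP//B3LYP-D3(BJ)/def2-SVP in the gas phase, in electronic energy, above the reactant at its lowest located minimum. The final single point yields a 16.0 kcal/mol barrier at ωB97M-V/def2-TZVP//B3LYP-D3(BJ)/def2-SVP in the gas phase, in electronic energy, above the reactant at its lowest located minimum.

B: Now the reaction energies, in the same order.

A: The start is a -23.3 kcal/mol reaction energy at B3LYP-D3(BJ)/def2-SVP in the gas phase, in electronic energy, between the reactant and the product, each at its lowest located minimum. Next comes a -23.7 kcal/mol reaction energy at B3LYP-D3(BJ)/6-31G(d)//B3LYP-D3(BJ)/def2-SVP in the gas phase, in electronic energy, between the reactant and the product, each at its lowest located minimum. The one after it is a -23.5 kcal/mol reaction energy at B3LYP-D3(BJ)/def2-TZVP//B3LYP-D3(BJ)/def2-SVP in the gas phase, in electronic energy, between the reactant and the product, each at its lowest located minimum. Then the calculation has a -25.0 kcal/mol reaction energy at M06-2X/def2-TZVP//B3LYP-D3(BJ)/def2-SVP in the gas phase, in electronic energy, between the reactant and the product, each at its lowest located minimum. The final entry is a -24.3 kcal/mol reaction energy at ωB97M-V/def2-TZVP//B3LYP-D3(BJ)/def2-SVP in the gas phase, in electronic energy, between the reactant and the product, each at its lowest located minimum.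

B: Back to the saddle point. How far does each basis set stand from the geometry's own level?

A: In the calculation, from B3LYP-D3(BJ)/def2-SVP to B3LYP-D3(BJ)/6-31G(d)//B3LYP-D3(BJ)/def2-SVP the barrier, counted from the reactant at its lowest located minimum, moves by 0.3 kcal/mol: the two values count as about the same; both barriers are in electronic energy in the gas phase. For the second basis set, from B3LYP-D3(BJ)/def2-SVP to B3LYP-D3(BJ)/def2-TZVP//B3LYP-D3(BJ)/def2-SVP the barrier, counted from the reactant at its lowest located minimum, rises by 1.1 kcal/mol; both barriers are in electronic energy in the gas phase.

B: And the remaining two levels?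

A: Taking them in turn, from B3LYP-D3(BJ)/def2-SVP to M06-2X/def2-TZVP//B3LYP-D3(BJ)/def2-SVP the barrier, counted from the reactant at its lowest located minimum, rises by 2.6 kcal/mol; both barriers are in electronic energy in the gas phase. Finally, from B3LYP-D3(BJ)/def2-SVP to ωB97M-V/def2-TZVP//B3LYP-D3(BJ)/def2-SVP the barrier, counted from the reactant at its lowest located minimum, rises by 3.6 kcal/mol; both barriers are in electronic energy in the gas phase.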